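`C[Si](C)(C)[C:3]1=[CH:8][C@H:2]2[O:6][C:5](=O)[C@@H:11]1[C:4](C(F)F)=[CH:10]2>>C[Si](C)(C)[c:3]1[cH:8][cH:2][cH:10][c:4](C(F)F)[cH:11]1.O=[C:5]=[O:6]`

`C[Si](C)(C)[C:3]1=[CH:8][C@@H:2]2[O:6][C:5](=O)[C@H:11]1[CH:4]=[CH:10]2>>C[Si](C)(C)[c:3]1[cH:8][cH:2][cH:10][cH:4][cH:11]1.O=[C:5]=[O:6]`

Read from left to right, both reactions drawn here are of one class: each is a retro-Diels-Alder loss of carbon dioxide from the bicyclic adduct of a 2-pyrone and an alkyne.

One group separates the two structures: C4 carries a difluoromethyl group in the difluoromethyl member and a hydrogen atom in the hydrogen member. Everything else in the drawings is common to both, except that the two reactants are drawn with opposite handedness, which does not affect the barriers. Each reactant is a bicyclic lactone, and every ring in it has six atoms. The two bridgehead carbons are C2 and C11. Three bridges of two atoms run between them: C8 and C3, joined by a double bond; C10 and C4, joined by a double bond; and the lactone bridge, with the ring oxygen O6 on C2 and the carbonyl carbon C5 on C11. A trimethylsilyl group sits on C3. In both members two bonds break, C11-C5 and C2-O6, and no two atoms that were apart become bonded. The lactone bridge leaves as carbon dioxide, made up of C5, O6 and the carbonyl oxygen. The six remaining carbons, C2, C8, C3, C11, C4 and C10, make up a benzene ring. C4 keeps its three neighbours, and one of them is C11, which loses its bond to C5. The changed group therefore sits next to a reacting atom. The hydrogen member gives trimethylsilylbenzene. The difluoromethyl member gives the same ring with a difluoromethyl group on C4, and C11 stands between the two substituted carbons.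

No lower barrier is named where the two lie within 1.0 kcal/mol; the barriers are given in electronic energy, in the gas phase; both members' barriers are counted from the reactant at its lowest located minimum; both levels use one set of geometries, optimised at B3LYP-D3(BJ)/def2-SVP.

At B3LYP-D3(BJ)/def2-SVP, the difluoromethyl member has a barrier of 15.2 kcal/mol and the hydrogen member one of 13.9 kcal/mol; the hydrogen member's is the lower by 1.3 kcal/mol.

The difluoromethyl member's barrier stands at 13.3 kcal/mol and the hydrogen member's at 12.6 kcal/mol at B3LYP-D3(BJ)/def2-TZVP; with 0.7 kcal/mol between the two, the barriers are too close to call.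

Set against B3LYP-D3(BJ)/def2-SVP, B3LYP-D3(BJ)/def2-TZVP moves the difluoromethyl member's barrier by -1.9 kcal/mol and the hydrogen member's by -1.3 kcal/mol; taken as the hydrogen member's barrier less the difluoromethyl member's, the gap is -1.3 kcal/mol at B3LYP-D3(BJ)/def2-SVP and -0.7 kcal/mol at B3LYP-D3(BJ)/def2-TZVP, a move of 0.6 kcal/mol.

Across 329 counted pairs of 247 reactions in this class, a single barrier moves by a median of 1.6 kcal/mol, the gap of a pair by a median of 0.2 kcal/mol, signs left aside; eight of ten gaps stay within 0.3 kcal/mol; where the gap is called at B3LYP-D3(BJ)/def2-SVP, in 129 pairs, the order holds at B3LYP-D3(BJ)/def2-TZVP in 111, turns in none and is too close to call in 18; this pair is one of those counted.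

Where a further pair of the class comes in, the gap at B3LYP-D3(BJ)/def2-TZVP is usually found within 0.3 kcal/mol of the gap at B3LYP-D3(BJ)/def2-SVP; against a gap's 0.2 kcal/mol, a barrier's own median move is 1.6 kcal/mol: twice as much or more; what is counted is what the change of level does to a pair's gap, not the error of either level.

This pair's own move of the gap, 0.6 kcal/mol, lies beyond the 0.3 kcal/mol that covers eight cases of ten; the hydrogen member has the lower barrier at B3LYP-D3(BJ)/def2-SVP; at B3LYP-D3(BJ)/def2-TZVP the two are too close to call.

How often such an estimate holds was counted on some computed cases of the class; for further cases it may hold less often.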